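`C[C:3](=[CH2:6])[O:8][CH2:9][C:4]#[C:5]C(F)F`

A methyl group sits on C3 and a difluoromethyl group sits on C5 in the step `C[C:3](=[CH2:6])[O:8][CH2:9][C:4]#[C:5]C(F)F>>C[C:3]([CH2:6][C:5](C(F)F)=[C:4]=[CH2:9])=[O:8]`. C3 also carries the methylene end C6 by a double bond and the ether oxygen O8 by a single bond. O8 is joined to the methylene carbon C9, and C9 to the alkyne carbon C4, the triple-bond partner of C5. The new bond C6-C5 forms and O8-C9 breaks; C3-O8 rises to a double bond, C9-C4 rises to a double bond, C4-C5 drops to a double bond, and C6-C3 drops to a single bond.

The step drawn here, read from left to right, is a propargyl Claisen-type [3,3]-sigmatropic rearrangement to an allene.

The forecaster reasoned that breaking the oxygen-carbon bond alone would give poorly stabilised fragments. It reasoned that forming the carbon-carbon bond alone would give a zwitterion, so the path should run in one stage. The forecaster reasoned that a new carbonyl would be offset by a new allene; the transition state should then sit near the middle of the path. The forecaster expected the developing carbonyl and the electronegative oxygen to favour a dissociative geometry, so O8-C9 should change before C6-C5. The forecaster reasoned that the difluoromethyl group would make C5 somewhat more electrophilic toward C6, which should lower the barrier a little. The forecaster thought that the alkyne end would have to bend on its way to an allene, and it reasoned from this to a blind estimate of the barrier.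

How many stages does the path have? The blind forecast that the path would run in one stage holds: the path runs in one stage.

For the numbers that come next, unless the sentence names something else, read every energy as electronic energy at B3LYP-D3(BJ)/def2-SVP in the gas phase and every barrier as measured from the minimum at the reactant end of the path. By bond order is meant the Wiberg bond order in the IAO basis, by charge the IAO charge.

Where does the transition state lie? The transition state comes at 33% of the stretch of the path in which the bonds change. The two bonds to look at there are C6-C5 and O8-C9: at 33% of the stretch of the path in which the bonds change, the electronic energy at B3LYP-D3(BJ)/def2-SVP in the gas phase is 21.8 kcal/mol above the minimum at the reactant end of the path, with C6-C5 at 2.02 Å (bond order 0.41), O8-C9 at 1.52 Å (0.80).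

How far have these two bonds come at that point? The blind forecast that the transition state would be central does not hold: early or late is judged here by the bond orders: on average the two forming and breaking bonds have come 29% of their way at the transition state (early under 40%, late over 60%), which makes it early; the place on the way, in per cent of the stretch, is a second measure.

Do C6-C5 and O8-C9 change together or one after the other? The blind forecast that O8-C9 would change before C6-C5 along the path does not hold: along the path O8-C9 lags behind C6-C5. C6-C5 has made half of its change by 37% of the stretch of the path in which the bonds change; O8-C9 has made half of its change by 62% of that stretch.

How high is the climb? It comes out as a barrier of 25.9 kcal/mol above the minimum at the reactant end of the path, in electronic energy at ωB97M-V/def2-TZVP//B3LYP-D3(BJ)/def2-SVP in the gas phase, and the energies of the path itself give a barrier of 21.8 kcal/mol above the minimum at the reactant end of the path, in electronic energy at B3LYP-D3(BJ)/def2-SVP in the gas phase. The blind forecast of 30.0 kcal/mol for the barrier in electronic energy above the minimum at the reactant end of the path at B3LYP-D3(BJ)/def2-SVP in the gas phase turned out 8.2 kcal/mol too high.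

The atoms to look at once more are C5, C6, O8 and C9: at 75% of the stretch of the path in which the bonds change, the electronic energy at B3LYP-D3(BJ)/def2-SVP in the gas phase is 4.1 kcal/mol above the minimum at the reactant end of the path, with C6-C5 at 1.57 Å (bond order 0.90), O8-C9 at 1.96 Å (0.25).

The point at 75% of that stretch is not the path's end: its energy stands 34.0 kcal/mol above the minimum at the product end of the path. The calculation gives a reaction energy that comes to -29.9 kcal/mol between the minima at the two ends of the path, in electronic energy at B3LYP-D3(BJ)/def2-SVP in the gas phase.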